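`C1CC1/[CH:7]=[CH:8]/[CH:2]=[CH2:4].FC(F)[CH:5]=[O:9]`

How much does the barrier of this one step depend on the level of theory?

The ring of atoms in which the bonds change has six members at the saddle point, C4, C2, C8, C7, O9 and C5, and the exo saddle point is the one in question here. These atoms come from the reaction as drawn: `C1CC1/[CH:7]=[CH:8]/[CH:2]=[CH2:4].FC(F)[CH:5]=[O:9]>>FC(F)[C@@H:5]1[CH2:4][CH:2]=[CH:8][C@@H:7](C2CC2)[O:9]1`. As drawn, from left to right, this step is a hetero-Diels-Alder reaction of a diene with a heterodienophile.

Read the two sides carefully. The end carbon C4 of the diene meets the carbonyl carbon C5, and C7, the carbon that bears the cyclopropyl group, meets the carbonyl oxygen O9. Two bonds form, C4-C5 and C7-O9. C5-O9 drops to a single bond, C4-C2 and C8-C7 drop to single bonds, and C2-C8 rises to a double bond.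

The saddle point and the minima on both sides were optimised at B3LYP-D3(BJ)/def2-SVP, and every other level here is a single point on those geometries. What does going to each of the other levels do to the barrier? And how high is the barrier at each of them?

Energies are given in electronic energy at B3LYP-D3(BJ)/def2-SVP in the gas phase and a barrier is counted from the separated molecules, unless something else is named.

Take the levels by name, one functional name after another, and within one name one basis set after another. Begin with the name closest to the geometry's own level. With B3LYP-D3(BJ)/def2-SVP as the reference, B3LYP/6-31G(d)//B3LYP-D3(BJ)/def2-SVP gives a barrier, counted from the separated molecules, that is 7.0 kcal/mol higher, in electronic energy in the gas phase. A second functional name comes next, with its first basis set. With B3LYP-D3(BJ)/def2-SVP as the reference, M06-2X/6-31G(d)//B3LYP-D3(BJ)/def2-SVP gives a barrier, counted from the separated molecules, that is 1.9 kcal/mol higher, in electronic energy in the gas phase. That name returns with a second basis set. With B3LYP-D3(BJ)/def2-SVP as the reference, M06-2X/6-311+G(d,p)//B3LYP-D3(BJ)/def2-SVP gives a barrier, counted from the separated molecules, that is 4.6 kcal/mol higher, in electronic energy in the gas phase. A third name ends the round. With B3LYP-D3(BJ)/def2-SVP as the reference, ωB97X-D/def2-SVP//B3LYP-D3(BJ)/def2-SVP gives a barrier, counted from the separated molecules, that is 3.6 kcal/mol higher, in electronic energy in the gas phase.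

Now the barriers themselves, in that order, with the reference at the head. The calculation starts from an 8.6 kcal/mol barrier above the separated molecules, in electronic energy at B3LYP-D3(BJ)/def2-SVP in the gas phase. Next in the row stands a 15.6 kcal/mol barrier above the separated molecules, in electronic energy at B3LYP/6-31G(d)//B3LYP-D3(BJ)/def2-SVP in the gas phase. The second name brings a 10.5 kcal/mol barrier above the separated molecules, in electronic energy at M06-2X/6-31G(d)//B3LYP-D3(BJ)/def2-SVP in the gas phase. With its second basis set the step carries a 13.2 kcal/mol barrier above the separated molecules, in electronic energy at M06-2X/6-311+G(d,p)//B3LYP-D3(BJ)/def2-SVP in the gas phase. The third name ends the row with a 12.2 kcal/mol barrier above the separated molecules, in electronic energy at ωB97X-D/def2-SVP//B3LYP-D3(BJ)/def2-SVP in the gas phase.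

What separates the two ends of the step, the two reactants and the ring of the product? The reference comes to a reaction energy of -32.6 kcal/mol between the separate, relaxed molecules of the two sides, in electronic energy at B3LYP-D3(BJ)/def2-SVP in the gas phase. Next stands a reaction energy of -25.3 kcal/mol between the separate, relaxed molecules of the two sides, in electronic energy at B3LYP/6-31G(d)//B3LYP-D3(BJ)/def2-SVP in the gas phase. The second name brings a reaction energy of -40.0 kcal/mol between the separate, relaxed molecules of the two sides, in electronic energy at M06-2X/6-31G(d)//B3LYP-D3(BJ)/def2-SVP in the gas phase. With its second basis set the step shows a reaction energy of -35.3 kcal/mol between the separate, relaxed molecules of the two sides, in electronic energy at M06-2X/6-311+G(d,p)//B3LYP-D3(BJ)/def2-SVP in the gas phase. The third name ends with a reaction energy of -38.9 kcal/mol between the separate, relaxed molecules of the two sides, in electronic energy at ωB97X-D/def2-SVP//B3LYP-D3(BJ)/def2-SVP in the gas phase.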